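In `CC[C:3]#[N+:2][CH-:1]/[CH:8]=[N:5]/C`, an ethyl group stands on C3 and a methyl group on N5, and the open chain between these two atoms runs through N2, C1 and C8, with one hydrogen each on C1 and C8. The product as drawn is `CC[c:3]1[n:2][cH:1][cH:8][n:5]1C`. As drawn, from left to right, this step is a ring closure of a C-imidoyl nitrile ylide to an imidazole. The reactant carries a positive formal charge on N2 and a negative formal charge on C1, and the product carries no formal charge. C3-N5 forms between the two ends of the open chain, and no bond breaks. The product holds a five-membered ring of three carbons and two nitrogens. In a Kekulé drawing of it, C3-N2 drops from a triple to a double bond, C1-C8 rises to a double bond, and C8-N5 drops to a single bond. All barriers rest on electronic energies from B3LYP-D3(BJ)/def2-SVP; a barrier is counted from the reactant at its lowest located minimum; the structures are the gas-phase ones throughout, and a solvent model is laid on them in single-point calculations. For this step a barrier of 2.1 kcal/mol in the gas phase stands beside one of 2.7 kcal/mol in a conductor-like polarizable continuum model of toluene, and the shift is +0.6 kcal/mol. Looking at all 64 counted steps of this class, the shifts centre on a median of +0.5 kcal/mol, with eight of ten inside +0.2 kcal/mol to +0.8 kcal/mol; this step, itself counted, lies within that span. Where a further step of this class comes in, add 0.5 kcal/mol to its barrier in the gas phase to estimate the one in the conductor-like model of toluene, plus or minus 0.3 kcal/mol, the span's greatest distance from the median; that margin is on the change of medium alone; with 0.3 kcal/mol of margin on 0.5 kcal/mol, eight cases of ten share the sign of the shift, while its size runs from +0.2 kcal/mol to +0.8 kcal/mol. Carried out on this step, the rule gives 2.1 kcal/mol plus 0.5 kcal/mol, that is 2.6 kcal/mol; in the conductor-like model of toluene the calculation finds 2.7 kcal/mol; the gap, 0.1 kcal/mol, lies inside the margin; without the 0.5 kcal/mol of the rule the gap is 0.6 kcal/mol.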